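At the reactant end of the path, before any bond has started to change, two separate molecules are present and no bond joins them. The step as drawn is `[CH2:6]=[S+:2][O-:5].C[C:1](C)=[CH:4]C=O>>C[C:1]1(C)[O:5][S:2][CH2:6][C@@H:4]1C=O`. The step drawn here, read from left to right, is a 1,3-dipolar cycloaddition of a sulfine (a thiocarbonyl oxide) to an alkene. The sulfine `[CH2:6]=[S+:2][O-:5]` is a chain of three heavy atoms: the methylene carbon C6, the sulfur S2 and the oxygen O5. C6 carries two hydrogens and is joined to S2 by a double bond. S2 carries a formal positive charge. O5, joined to S2 by a single bond as drawn, carries a formal negative charge. The alkene `C[C:1](C)=[CH:4]C=O` is an unsaturated aldehyde whose carbon-carbon double bond joins C1 and C4. C1 bears two methyl groups and no hydrogen. C4 bears one hydrogen and the formyl group, so the carbonyl group stands directly next to the double bond. The two ends of the sulfine, C6 and O5, are the atoms that become attached to the alkene. Two bonds form in this step. C6-C4 forms between the methylene end of the sulfine and the alkene carbon that bears the formyl group. O5-C1 forms between the oxygen end of the sulfine and the alkene carbon that bears the two methyl groups. C6-S2 drops to a single bond, and C4-C1 drops to a single bond. At the saddle point the reacting atoms form a ring of five atoms, and the arrangement is exo, with the carbonyl of the formyl group s-cis to the reacting C4-C1 double bond. The product `C[C:1]1(C)[O:5][S:2][CH2:6][C@@H:4]1C=O` contains a saturated ring of five atoms, running from C1 through O5, S2 and C6 to C4 and back to C1. Oxygen and sulfur are neighbours in this ring, and the drawn product carries no formal charges. C1 now bears its two methyl groups, O5 and C4. C4 bears its hydrogen, the formyl group, C6 and C1, and it is the one stereocentre drawn. C6 is a methylene group between S2 and C4. The formyl group and the two methyl groups stand on the ring as substituents, unchanged as drawn. At B3LYP-D3(BJ)/def2-SVP in the gas phase: electronic energies, counted from the complex of the two partners; a bond's progress is the share made of its change in Wiberg bond order between the path's two ends. This step's barrier is 16.6 kcal/mol and its reaction energy -30.5 kcal/mol. The saddle point in numbers: C6-C4 2.31 Å (bond order 0.34) and O5-C1 2.09 Å (bond order 0.33). 34%: so far, on the mean, the two forming bonds have come at the saddle point; over 299 steps of the class, computed alike, the median is 37%, and the middle eight tenths run from 33% to 39%: this step lies at the lower edge of that span, within a point of its end. Up to a reaction energy of -30.6 kcal/mol, their median, these steps make up the more downhill half, with saddle points at a median of 36%; the other half at 38%: in this class the bonds have come less far at the saddle points of the more downhill steps; this step is of the less downhill half. Taken class by class, 87 classes computed alike: the classes' saddle points lie at a median of 27% in the third with the most downhill median reaction energies (-107.9 kcal/mol to -31.5 kcal/mol), 39% in the middle third, 51% in the third at the uphill end (-9.5 kcal/mol to +39.7 kcal/mol); this step's class, at -30.6 kcal/mol, belongs to the middle third; for related steps textbooks know this direction, the more downhill the earlier the saddle point, as the Hammond postulate. Eight of ten or more of the steps of this step's class keep within 4 points of its median; allow for as much on a next step of the class; less far the more downhill that next step is. Oxidised sulfur needs a larger basis than def2-SVP. With the geometries unchanged, a better level, ωB97M-V/def2-TZVP, gives this step a barrier of 23.3 kcal/mol and a reaction energy of -27.6 kcal/mol. At ωB97M-V/def2-TZVP the median reaction energy for this step's class would be about -27 kcal/mol in place of -30.6 kcal/mol.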